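Take the reaction as drawn, `C/[N:5]=[N+:6](\C)[N-:2]C(=O)C(F)(F)F.[CH:9]#[CH:7]>>C[N:5]1[N:6](C)[N:2](C(=O)C(F)(F)F)[CH:7]=[CH:9]1`, and ask which bonds have to be made and which have to give way. Two bonds have to be made: N5-C9 and N2-C7. What has to give way? Look for lost bond order, and the drawing offers two places: N5-N6, a double bond on the left of the arrow, drops to a single bond, and C9-C7, a triple bond on the left, drops to a double bond. Every bonded pair on the left stays bonded on the right.

The step drawn here, read from left to right, is a 1,3-dipolar cycloaddition of an azimine to an alkyne.

What are the two molecules? The azimine is a chain of three nitrogens, with N5 and N2 at its ends and N6 in the middle. N5 is doubly bonded to N6, N6 carries the formal plus charge and N2 carries the formal minus charge. N6-N2 is drawn as a single bond on both sides of the arrow. The alkyne is two carbons, C9 and C7, joined by a triple bond, each with one hydrogen and no other group.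

Now, what sits on the reacting atoms? N5 bears a methyl group. N6, between the two ends, bears a methyl group as well. N2 bears an acyl group: its carbonyl carbon is bonded directly to N2, carries a doubly bonded oxygen and ends in a trifluoromethyl group. Which end meets which carbon? The two alkyne carbons are alike as drawn, and the labels tell them apart: N5 goes to C9, and N2 goes to C7.

Follow the atoms into the product, `C[N:5]1[CH:9]=[CH:7][N:2](C(=O)C(F)(F)F)[N:6]1C`. N5, N6, N2, C7 and C9 make a ring of five atoms, closed by the new bonds N5-C9 and N2-C7. The three nitrogens stand in a row in that ring, and C7 and C9 are joined by a double bond, each still with its hydrogen. All three substituents stay where they were: the methyl groups on N5 and N6, the acyl group on N2. The formal charges of the azimine are gone from the product as drawn, with every ring nitrogen neutral.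

Counted from the complex of the two partners, the energies are electronic, at B3LYP-D3(BJ)/def2-SVP in the gas phase; how far a bond has come is measured by the share made of its change in Wiberg bond order from end to end of the path. 12.8 kcal/mol up to the saddle point, -54.1 kcal/mol from end to end of the path. At the saddle point N5-C9 measures 2.09 Å (bond order 0.36) and N2-C7 measures 2.19 Å (bond order 0.29). The 158 steps of its class, computed alike, have a median of 30% for how far the two forming bonds have come at the saddle point, and eight of ten lie between 28% and 32%; here it is 30% on the mean: this step lies inside that span. These steps split at their median reaction energy, -51.5 kcal/mol: the more downhill half has its saddle points at a median of 29%, the other half at 30%: within a point of each other: in this class the two halves do not part; this step is of the more downhill half. Three classes, computed alike and ordered by their median reaction energies, each with that median and, behind it, the median of how far the bonds have come at its saddle points: this step's own class, 158 steps: -51.5 kcal/mol, 30%; 120 steps of the kind a propargyl Claisen-type [3,3]-sigmatropic rearrangement to an allene: -24.9 kcal/mol, 38%; 34 steps of the kind a Nazarov cyclisation: -2.8 kcal/mol, 45%. A next step of this step's class has 2 points to allow for around the class's median: eight of ten or more of its steps keep within that.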